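`C[n:9]1[n:3][n:8][c:5](-c2ccccc2-c2ccccc2Cl)[n:2]1`

A methyl group sits on N9, and C5 carries a phenyl ring. That phenyl ring bears, ortho to its link with C5, a second phenyl ring, which has a chlorine ortho to the link between the two rings. N2 stands between N9 and C5 in the five-membered ring, while N3 and N8 are joined to each other and carry no group. The step as drawn is `C[n:9]1[n:3][n:8][c:5](-c2ccccc2-c2ccccc2Cl)[n:2]1>>C[N-:9][N+:2]#[C:5]c1ccccc1-c1ccccc1Cl.[N:3]#[N:8]`. As drawn, from left to right, this step is a loss of dinitrogen from a 2,5-disubstituted tetrazole to a nitrile imine.

Which bonds have to go? Two bonds break, C5-N8 and N9-N3. N3 and N8 leave as dinitrogen, and N9, N2 and C5 remain as the nitrile imine, with the methyl group on N9 and the biaryl group on C5.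

What should that cost? The forecaster reasoned that breaking up the ring would cost its delocalization energy on top of the two bonds. The forecaster expected the triple bond of dinitrogen to pay back part of that cost. The forecaster judged the nitrile imine to be a high-energy product, and it concluded that the separate fragments would lie above the tetrazole in electronic energy. The methyl and biaryl groups were expected to matter little for the barrier.

How high is the saddle point? What follows is electronic energy at ωB97M-V/def2-TZVP on geometries from B3LYP-D3(BJ)/def2-SVP in the gas phase wherever nothing else is named, with each barrier counted from the reactant at its lowest located minimum. The calculation gives a barrier of 50.3 kcal/mol in electronic energy above the reactant at its lowest located minimum at ωB97M-V/def2-TZVP//B3LYP-D3(BJ)/def2-SVP in the gas phase. The blind forecast of 43.0 kcal/mol for the barrier in electronic energy above the reactant at its lowest located minimum at ωB97M-V/def2-TZVP//B3LYP-D3(BJ)/def2-SVP in the gas phase came out 7.3 kcal/mol too low.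

Does that height depend on the kind of energy? With zero-point energy included, the climb comes out as a barrier of 46.6 kcal/mol in electronic energy with zero-point energy above the reactant at its lowest located minimum at ωB97M-V/def2-TZVP//B3LYP-D3(BJ)/def2-SVP in the gas phase. Enthalpy brings a barrier of 47.3 kcal/mol in enthalpy above the reactant at its lowest located minimum at ωB97M-V/def2-TZVP//B3LYP-D3(BJ)/def2-SVP in the gas phase. Harmonic free energy brings a barrier of 45.8 kcal/mol in free energy (harmonic, 1 atm) above the reactant at its lowest located minimum at ωB97M-V/def2-TZVP//B3LYP-D3(BJ)/def2-SVP in the gas phase.

The treatment of low modes after Grimme places each vibration's entropy between that of a harmonic oscillator and that of a free rotor, closer to the rotor the softer the vibration, while zero-point energy and enthalpy stay harmonic. With that treatment the saddle point stands at a barrier of 46.0 kcal/mol in free energy (low modes after Grimme, 1 atm) above the reactant at its lowest located minimum at ωB97M-V/def2-TZVP//B3LYP-D3(BJ)/def2-SVP in the gas phase.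

Now the standard state. The harmonic treatment comes to a barrier of 45.8 kcal/mol in free energy (harmonic, 1 M) above the reactant at its lowest located minimum at ωB97M-V/def2-TZVP//B3LYP-D3(BJ)/def2-SVP in the gas phase. The treatment of low modes comes to a barrier of 46.0 kcal/mol in free energy (low modes after Grimme, 1 M) above the reactant at its lowest located minimum at ωB97M-V/def2-TZVP//B3LYP-D3(BJ)/def2-SVP in the gas phase.

Where does the step lead? The path ends with a 23.6 kcal/mol reaction energy in electronic energy between the minima at the two ends of the path at ωB97M-V/def2-TZVP//B3LYP-D3(BJ)/def2-SVP in the gas phase. The same minima show a 21.2 kcal/mol reaction energy in electronic energy between the minima at the two ends of the path at B3LYP-D3(BJ)/def2-SVP in the gas phase. The separated molecules show a 25.4 kcal/mol reaction energy in electronic energy between the separate, relaxed molecules of the two sides at ωB97M-V/def2-TZVP//B3LYP-D3(BJ)/def2-SVP in the gas phase. The blind forecast of 14.0 kcal/mol for the reaction energy in electronic energy between the separate, relaxed molecules of the two sides at ωB97M-V/def2-TZVP//B3LYP-D3(BJ)/def2-SVP in the gas phase came out 11.4 kcal/mol too low.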